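`C[C:9](=[NH:7])[CH3:5].[H]/[N:1]=[C:6](/C)N`

The ring to watch at the saddle point holds six atoms, C5, H5, C6, N1, N7 and C9, and it belongs to this reaction: `C[C:9](=[NH:7])[CH3:5].[H]/[N:1]=[C:6](/C)N>>C[C:9]([NH:7][NH:1][CH:6](C)N)=[CH2:5]`. In one molecule on the left, C9 carries a double bond to N7 and two methyl groups, and C5, the carbon of one of these groups, holds H5. In the other, C6 carries a double bond to N1, along with a methyl group and an amino group. Reading across to the right, C6-H5 forms and N1-N7 forms, while C5-H5 breaks. C5-C9 rises to a double bond. C9-N7 drops to a single bond, and C6-N1 drops to a single bond. So a hydrogen passes from one carbon to another, and the two nitrogens end up joined.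

The saddle point and the minima on both sides were optimised at B3LYP-D3(BJ)/def2-SVP, in gas phase. The other levels here are single points on those structures. A barrier quoted in a paper is always a barrier at some level. So what does each level give for this step? And how far does each number lie from the one at the level of the optimisation?

The level is B3LYP-D3(BJ)/def2-SVP in the gas phase and the energies are given in electronic energy, unless something else is named; a barrier is counted from the separated molecules. On that footing the step comes with a barrier of 57.7 kcal/mol in electronic energy above the separated molecules at B3LYP-D3(BJ)/def2-SVP in the gas phase.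

Three single points come next, taken in order of their names. The first gives a barrier of 64.2 kcal/mol in electronic energy above the separated molecules at B3LYP/def2-SVP//B3LYP-D3(BJ)/def2-SVP in the gas phase. The second gives a barrier of 67.4 kcal/mol in electronic energy above the separated molecules at M06-2X/def2-TZVP//B3LYP-D3(BJ)/def2-SVP in the gas phase. The third gives a barrier of 67.3 kcal/mol in electronic energy above the separated molecules at ωB97M-V/def2-TZVP//B3LYP-D3(BJ)/def2-SVP in the gas phase.

Now the distance of each from the starting number, in the same order. For the first single point, in electronic energy in the gas phase, the change from B3LYP-D3(BJ)/def2-SVP to B3LYP/def2-SVP//B3LYP-D3(BJ)/def2-SVP raises the barrier, counted from the separated molecules, by 6.4 kcal/mol. For the second, in electronic energy in the gas phase, the change from B3LYP-D3(BJ)/def2-SVP to M06-2X/def2-TZVP//B3LYP-D3(BJ)/def2-SVP raises the barrier, counted from the separated molecules, by 9.7 kcal/mol. For the third, in electronic energy in the gas phase, the change from B3LYP-D3(BJ)/def2-SVP to ωB97M-V/def2-TZVP//B3LYP-D3(BJ)/def2-SVP raises the barrier, counted from the separated molecules, by 9.6 kcal/mol.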